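In `C[C:3](=[O:2])[N:4](O)[C:7](N)=O>>C/[C:3]([O:2][C:7](N)=O)=[N:4]\O`, C7-O2 forms and C7-N4 breaks. The steps of one class all share one pattern of changing bonds between the same elements; in this step a carbon-oxygen bond forms, a carbon-nitrogen bond breaks, a carbon-nitrogen single bond becomes a double bond and a carbon-oxygen double bond becomes a single bond; the members are steps that start from one molecule, taken from two public data sets and computed anew. For the class it counts which bonds change and which of them share an atom, nothing else in the molecule; no member has more than 10 non-hydrogen atoms. The reactant, `C[C:3](=[O:2])[N:4](O)[C:7](N)=O`, is an open-chain urea with three groups on one nitrogen. N4 bears a hydroxyl group and two carbonyl carbons, C3 and C7. C3 carries a methyl group and the doubly bonded oxygen O2, and with these it forms an acetyl group on N4. C7 carries an amino group and a carbonyl oxygen of its own, and with these it forms a carbamoyl group on N4. The carbamoyl group changes its point of attachment: C7 is bonded to N4 in the reactant and to O2 in the product. C3-N4 rises to a double bond, and C3-O2 drops to a single bond. At the saddle point the reacting atoms C3, O2, C7 and N4 form a ring of four atoms. The product, `C/[C:3](=[N:4]\O)[O:2][C:7](N)=O`, is an isomer of the reactant. What is new in it is a carbon-nitrogen double bond and a carbamate linkage in which O2 is singly bonded to both C3 and C7. N4 now bears the hydroxyl group and its double bond to C3 alone. Both barriers are electronic energies in the gas phase, counted from the minimum at the reactant end of the path, on geometries from B3LYP-D3(BJ)/def2-SVP. 52.0 kcal/mol at B3LYP/def2-SVP, 52.5 kcal/mol at B3LYP-D3(BJ)/def2-SVP: this step's barrier moves by +0.5 kcal/mol between the two. Of its class 122 steps are computed alike: for them that move has a median of +0.3 kcal/mol, and eight of ten lie between -0.5 kcal/mol and +1.0 kcal/mol: this step lies inside that span. A small median move, +0.3 kcal/mol: the allowance is what to mind; for a next step of this class computed alike, add the class's median to its barrier at B3LYP/def2-SVP and allow 0.8 kcal/mol either way for the barrier at B3LYP-D3(BJ)/def2-SVP: the sum lay that near in eight of ten or more of the steps counted. Left as it stands, this step's 52.0 kcal/mol at B3LYP/def2-SVP lies 0.5 kcal/mol from its barrier at B3LYP-D3(BJ)/def2-SVP; once the median is added the distance is 0.2 kcal/mol (the sum: 52.3 kcal/mol): within the allowance. This step belongs to the 122 steps counted.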